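Take the drawing and trust nothing beyond it for now: `COC(=O)[C:3](C)=[N+:8]=[N-:4].C/[N:1]=[CH:9]/CC(F)(F)F>>COC(=O)[C@:3]1(C)[N:8]=[N:4][N:1](C)[C@H:9]1CC(F)(F)F`. Partner A is `COC(=O)[C:3](C)=[N+:8]=[N-:4]`, which bears C3, N4 and N8, and partner B is `C/[N:1]=[CH:9]/CC(F)(F)F`, which bears N1 and C9. C3 carries a methyl group and the ester group, while N4 is the bare end of the diazo unit. On the other side, N1 carries a methyl group, and C9 carries a hydrogen and a methylene group that leads to the trifluoromethyl group. The step drawn here, read from left to right, is a 1,3-dipolar cycloaddition of a diazo compound to an imine.

What has to change? Two bonds form, C3-C9 and N4-N1, and a ring of five atoms closes. C3-N8 drops to a single bond, and C9-N1 drops to a single bond. N8-N4 is drawn double on both sides, and the drawing cannot tell whether that bond stays untouched on the way.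

That leaves several open questions. Does anything sit between the partners and the ring, some intermediate with a single new bond? The path has a single stage, and the calculation finds a single imaginary frequency of 438i cm-1 at its saddle point.

How close have the reacting atoms come there? The optimised structure has 2.11 Å for C3-C9 and 2.04 Å for N4-N1 at the transition state. For comparison, the finished ring has C3-C9 at 1.56 Å at the product end of the path and N4-N1 at 1.36 Å.

Distances are only part of what a sceptic needs. How much bond do they amount to, and what has become of the bonds already present? The bond orders are of Wiberg's kind, in the IAO basis and the charges are IAO charges, at B3LYP-D3(BJ)/def2-SVP. The new bonds appear as C3-C9 with a bond order of 0.45 at the transition state and N4-N1 with a bond order of 0.40, and the older ones as C3-N8 with a bond order of 1.12, C9-N1 with a bond order of 1.46 and N8-N4 with a bond order of 2.30. On average the two forming bonds stand at 40% of their change in bond order, and the calculation assigns a synchronicity of 0.84 at the transition state.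

Where, then, does this structure lie between reactant and product? The saddle point is central.

Which partner gives electrons on the way there? Partner A has given up 0.10 e of charge at the transition state, and partner B has taken up 0.10 e of charge at the transition state.

Only now can the energy be asked about. Unless something else is named, barriers are counted from the complex of the two partners and given in electronic energy, in the gas phase, at ωB97M-V/def2-TZVP//B3LYP-D3(BJ)/def2-SVP. How high is the saddle point, and how much does that answer move with the method? With the saddle point and the minima on both sides kept as optimised at B3LYP-D3(BJ)/def2-SVP, the barrier in electronic energy above the complex of the two partners in the gas phase comes to 29.0 kcal/mol at B3LYP-D3(BJ)/def2-SVP, 27.1 kcal/mol at B3LYP-D3(BJ)/6-31G(d), 29.6 kcal/mol at M06-2X/6-311+G(d,p), 28.5 kcal/mol at M06-2X/6-31G(d) and 29.4 kcal/mol at ωB97M-V/def2-TZVP.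

One question remains: where does the step end? The calculation arrives at a reaction energy that comes to -14.3 kcal/mol in electronic energy between the minima at the two ends of the path at ωB97M-V/def2-TZVP//B3LYP-D3(BJ)/def2-SVP in the gas phase.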